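`[H]/N=[C:7](/[N:3]=N/N)[CH3:9]`

Two bonds are at stake here: C9-N3 forms and C9-C7 breaks. The reactant is `[H]/N=[C:7](/[N:3]=N/N)[CH3:9]`, and the whole change is written `[H]/N=[C:7](/[N:3]=N/N)[CH3:9]>>[H]/N=[C-:7]/[N:3](N=[NH2+])[CH3:9]`.

What do the drawn structures say? In the reactant the methyl carbon C9 is attached to C7, the carbon that also carries the imine nitrogen and the chain nitrogen N3. C7 and N3 are direct neighbours. The methyl group therefore moves from one atom to the adjacent one. In the product `[H]/N=[C-:7]/[N:3](N=[NH2+])[CH3:9]` the methyl group stands on N3, C7 is drawn with a negative formal charge, and the terminal nitrogen of the chain is drawn with a positive one.

That leaves several things open. Where do the atoms stand at a point near the start of the stretch in which the bonds change, and what is the energy there? Do the two bonds change side by side or one after the other? Where on the path is the transition state, and how high is it? What does the molecule look like near the product end?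

Two conventions are needed for the answers. For the energies, unless something else is named, an energy here is an electronic energy at B3LYP-D3(BJ)/def2-SVP in the gas phase, and a barrier is counted from the minimum at the reactant end of the path. For the bonds, by bond order is meant the Wiberg bond order in the IAO basis.

The thing to watch near the reactant end is the methyl carbon and its two partners, the carbon it is attached to and the nitrogen it is moving toward. In the calculation, at 26% of the stretch of the path in which the bonds change the electronic energy at B3LYP-D3(BJ)/def2-SVP in the gas phase is 65.3 kcal/mol above the minimum at the reactant end of the path, with C9-N3 at 2.22 Å (bond order 0.07), C9-C7 at 1.99 Å (0.72).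

Which of the two bonds goes through its change sooner? The computed bond orders settle the sequence: along the path C9-N3 lags behind C9-C7. The midpoints locate this on the path, for C9-C7 reaches half of its change at 43% of the stretch of the path in which the bonds change, while C9-N3 reaches half of its change at 65% of that stretch.

Where does the top of the path come? According to the computed path, the transition state comes at 60% of that stretch. The same two distances are worth reading at the saddle point, where the methyl carbon is held between its two partners: at 60% of the stretch of the path in which the bonds change the electronic energy at B3LYP-D3(BJ)/def2-SVP in the gas phase is 91.2 kcal/mol above the minimum at the reactant end of the path, with C9-N3 at 1.96 Å (bond order 0.42), C9-C7 at 2.25 Å (0.26).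

How high is the climb, then? The path's own top corresponds to a barrier of 91.2 kcal/mol in electronic energy above the minimum at the reactant end of the path at B3LYP-D3(BJ)/def2-SVP in the gas phase. A single-point energy on the same geometries yields a barrier of 98.3 kcal/mol in electronic energy above the minimum at the reactant end of the path at ωB97M-V/def2-TZVP//B3LYP-D3(BJ)/def2-SVP in the gas phase.

Is there any further feature on the way, such as a second stage? On this the calculation is plain: the path has a single stage.

What remains is the product end. The things to look at are the contact between the methyl carbon and N3, the separation from C7, and the energy relative to the starting minimum. Near the end of the stretch, at 98% of the stretch of the path in which the bonds change the electronic energy at B3LYP-D3(BJ)/def2-SVP in the gas phase is 71.8 kcal/mol above the minimum at the reactant end of the path, with C9-N3 at 1.52 Å (bond order 0.89), C9-C7 at 2.31 Å (0.03).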